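The groups on the reacting carbons can be read straight off the drawing: `C/[CH:6]=[CH:2]/[CH:1]=[CH:9]/C#N.N#C[C:7]#[CH:4]>>C[C@H:6]1[CH:2]=[CH:1][C@@H:9](C#N)[CH:4]=[C:7]1C#N`. As drawn, from left to right, this step is a Diels-Alder reaction with an alkyne as the dienophile.

The diene is `C/[CH:6]=[CH:2]/[CH:1]=[CH:9]/C#N`, a chain of four reacting carbons, C6, C2, C1 and C9, with both of its double bonds drawn trans. Its two ends carry different groups: C6 bears a methyl group and one hydrogen, and C9 bears a cyano group and one hydrogen. The two inner carbons, C2 and C1, each carry one hydrogen and no other group. The alkyne is `[CH:4]#[C:7]C#N`. Its triple bond runs between C7 and C4; C7 bears a cyano group, and C4 is the terminal carbon with one hydrogen. Each partner brings one cyano group directly on a reacting carbon.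

The labels give the pairing of the ends. C6, the methyl end of the diene, joins C7, the cyano end of the alkyne, in the new bond C6-C7. C9, the cyano end of the diene, joins C4, the hydrogen end of the alkyne, in the new bond C9-C4. In the same step, C6-C2 and C1-C9 each drop to a single bond, C2-C1 rises to a double bond, and the triple bond C7-C4 becomes a double bond. At the saddle point the reacting atoms form a ring of six atoms.

The product `C[C@H:6]1[CH:2]=[CH:1][C@@H:9](C#N)[CH:4]=[C:7]1C#N` has a new six-membered ring, with C6 and C9 as its two saturated carbons, each a stereocentre as drawn and each bearing its methyl or cyano group and a hydrogen; C7 carries its cyano group on the ring double bond to C4.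

Barriers from the separated molecules, in electronic energy, in the gas phase, on geometries optimised at B3LYP-D3(BJ)/def2-SVP. The barrier of this step: 19.9 kcal/mol at M06-2X/def2-TZVP; 20.3 kcal/mol at ωB97M-V/def2-TZVP; the move, +0.4 kcal/mol. Its class, 78 steps computed alike, has a median of +0.1 kcal/mol for that change, with eight of ten from -0.5 kcal/mol to +0.7 kcal/mol: this step lies inside that span. Between M06-2X/def2-TZVP and ωB97M-V/def2-TZVP the class's median move is small, +0.1 kcal/mol: on a next step of this class computed alike it is the allowance that counts: 0.6 kcal/mol around the barrier at M06-2X/def2-TZVP with the median added, as in eight of ten or more of these steps. On this step itself 19.9 kcal/mol with the median added gives 20.0 kcal/mol, 0.3 kcal/mol from the 20.3 kcal/mol at ωB97M-V/def2-TZVP: within that allowance; without the median added the miss is 0.4 kcal/mol; this step is one of the 78 steps counted.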